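`C1CC1[N+:8](=[CH2:2])[O-:4].CO/[CH:1]=[CH:5]/C`

The bonds to make are C2-C5 and O4-C1, and we write them under the step as drawn: `C1CC1[N+:8](=[CH2:2])[O-:4].CO/[CH:1]=[CH:5]/C>>CO[C@H:1]1[O:4][N:8](C2CC2)[CH2:2][C@@H:5]1C`. Alongside them, C2-N8 drops to a single bond and C5-C1 drops to a single bond. The product is a ring of five atoms, with the methoxy group on C1, the methyl group on C5 and the cyclopropyl group on N8. As drawn, from left to right, this step is a 1,3-dipolar cycloaddition of a nitrone to an alkene. The saddle point on our board is the endo one. Endo and exo go by the alkene's methyl group here, and not by its ether group.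

How high is it? And what happens to that number when we change the kind of energy we quote, or the level of theory on a fixed geometry?

Let us fix our convention: energies are given in electronic energy at ωB97M-V/def2-TZVP//B3LYP-D3(BJ)/def2-SVP in the gas phase and a barrier is counted from the separated molecules, unless something else is named. For this saddle point the calculation gives a 12.4 kcal/mol barrier at ωB97M-V/def2-TZVP//B3LYP-D3(BJ)/def2-SVP in the gas phase, in electronic energy, above the separated molecules.

Now we walk through the kinds of energy. Zero-point energy is the vibrational energy that a molecule keeps even in its lowest vibrational state. Once we include it, we have a 13.5 kcal/mol barrier at ωB97M-V/def2-TZVP//B3LYP-D3(BJ)/def2-SVP in the gas phase, in electronic energy with zero-point energy, above the separated molecules. Moving on to enthalpy, we write down a 13.0 kcal/mol barrier at ωB97M-V/def2-TZVP//B3LYP-D3(BJ)/def2-SVP in the gas phase, in enthalpy, above the separated molecules. Our next column on the board is for free energy, and there we find a 26.2 kcal/mol barrier at ωB97M-V/def2-TZVP//B3LYP-D3(BJ)/def2-SVP in the gas phase, in free energy (harmonic, 1 atm), above the separated molecules. Treating the low modes differently, we arrive at a 26.6 kcal/mol barrier at ωB97M-V/def2-TZVP//B3LYP-D3(BJ)/def2-SVP in the gas phase, in free energy (low modes after Grimme, 1 atm), above the separated molecules. Then we change the standard state, and the harmonic treatment stands at a 24.3 kcal/mol barrier at ωB97M-V/def2-TZVP//B3LYP-D3(BJ)/def2-SVP in the gas phase, in free energy (harmonic, 1 M), above the separated molecules. With the low modes treated the other way as well, we reach a 24.7 kcal/mol barrier at ωB97M-V/def2-TZVP//B3LYP-D3(BJ)/def2-SVP in the gas phase, in free energy (low modes after Grimme, 1 M), above the separated molecules.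

Next we keep the structures fixed and change only the method. Side by side, on the geometries optimised at B3LYP-D3(BJ)/def2-SVP, the saddle point's and those of the minima on both sides, the barrier in electronic energy above the separated molecules in the gas phase comes to 7.0 kcal/mol at B3LYP-D3(BJ)/def2-SVP, 11.2 kcal/mol at M06-2X/6-311+G(d,p), 11.6 kcal/mol at ωB97X-D/6-311+G(d,p), 9.4 kcal/mol at ωB97X-D/def2-SVP and 12.4 kcal/mol at ωB97M-V/def2-TZVP. Let us take these one at a time against the level of the geometry. For the first comparison, going from B3LYP-D3(BJ)/def2-SVP to M06-2X/6-311+G(d,p)//B3LYP-D3(BJ)/def2-SVP, in electronic energy in the gas phase, raises the barrier, counted from the separated molecules, by 4.2 kcal/mol. Our second comparison runs the same way: going from B3LYP-D3(BJ)/def2-SVP to ωB97X-D/6-311+G(d,p)//B3LYP-D3(BJ)/def2-SVP, in electronic energy in the gas phase, raises the barrier, counted from the separated molecules, by 4.6 kcal/mol. For the third, going from B3LYP-D3(BJ)/def2-SVP to ωB97X-D/def2-SVP//B3LYP-D3(BJ)/def2-SVP, in electronic energy in the gas phase, raises the barrier, counted from the separated molecules, by 2.4 kcal/mol.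

Where does the step lead? We write a reaction energy of -32.2 kcal/mol at ωB97M-V/def2-TZVP//B3LYP-D3(BJ)/def2-SVP in the gas phase, in electronic energy, between the minima at the two ends of the path. We also write a reaction energy of -25.2 kcal/mol at B3LYP-D3(BJ)/def2-SVP in the gas phase, in electronic energy, between the minima at the two ends of the path.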